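`[cH:8]1[cH:7][n:11][n:9][cH:1][n:10]1.CC(C)(C)[CH:3]=[CH2:4]>>CC(C)(C)[C@H:3]1[C@@H:1]2[N:9]=[N:11][C@@H:7]([CH:8]=[N:10]2)[CH2:4]1`

`[cH:8]1[cH:7][n:11][n:9][cH:1][n:10]1.CC(=O)N[CH:3]=[CH2:4]>>CC(=O)N[C@H:3]1[C@@H:1]2[N:9]=[N:11][C@@H:7]([CH:8]=[N:10]2)[CH2:4]1`

As drawn, from left to right, either reaction is a Diels-Alder reaction of an azine with an alkene or allene.

What stays the same in the tert-butyl member and the acetamido member is the azine, a six-membered ring of three carbon and three nitrogen atoms, with the ring sequence C8, C7, N11, N9, C1, N10. Its partner in each member is an alkene with the double bond C4-C3, in which C4 is a methylene end. C7 and C1 stand opposite each other in the ring. Two bonds form, C7-C4 and C1-C3, and no bond breaks. In the same step, C4-C3 drops to a single bond, N11-N9 and C8-N10 each rise to a double bond, and C7-N11, N9-C1, C8-C7 and C1-N10 each drop to a single bond. The one group that differs stands on C3: a tert-butyl group, joined through its central carbon, in the tert-butyl member, and an acetamido group, joined through its nitrogen, in the acetamido member. C3 is itself a reacting atom, the new bond C1-C3 closing on it. Each product is a bicycle with C1 and C7 as bridgeheads, linked by three bridges of two atoms each: N11-N9, C8-N10 and C4-C3, the last bearing the group on C3.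

One set of geometries, from B3LYP-D3(BJ)/def2-SVP, serves both kinds of energy, and the harmonic frequencies come from there too; the zero of both barriers is the separated molecules; no lower barrier is named where the two lie within 1.0 kcal/mol; the level and the medium stay the same throughout: B3LYP-D3(BJ)/def2-SVP, in the gas phase; for the free energies every molecule counts as an ideal gas at 1 atm and 298.15 K; from two separated molecules a barrier in free energy also counts the free motion that is lost when the two move as one at the saddle point, which the electronic energy leaves out.

The tert-butyl member's barrier stands at 17.2 kcal/mol and the acetamido member's at 16.4 kcal/mol in electronic energy: the two lie 0.8 kcal/mol apart, too close to call.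

The barriers in free energy are 32.7 kcal/mol for the tert-butyl member and 31.5 kcal/mol for the acetamido member; between the two lies a gap of 1.2 kcal/mol, the acetamido member being the lower.

Between electronic energy and free energy the two barriers move by +15.5 kcal/mol (the tert-butyl member) and +15.1 kcal/mol (the acetamido member); with its sign, as the acetamido member's barrier less the tert-butyl member's, the gap reads -0.8 kcal/mol and then -1.2 kcal/mol: a move of 0.4 kcal/mol.

With 319 pairs of 277 reactions of this class counted, the same change of the kind of energy moves a barrier by 15.9 kcal/mol in the median and a pair's gap by 0.6 kcal/mol, sizes without sign; eight of ten gaps move by 1.1 kcal/mol or less; where the gap is called in electronic energy, in 193 pairs, the order holds in free energy in 157, turns in none and is too close to call in 36; the class's count takes in this pair too.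

For a further pair of this class, the gap in free energy is estimated as the gap in electronic energy, plus or minus 1.1 kcal/mol in eight cases of ten; the barriers themselves move at least twice as far: 15.9 kcal/mol in the median against 0.6 kcal/mol; how true the harmonic treatment is lies outside these numbers.

With 0.4 kcal/mol, the move of this pair's gap lies within the allowance of 1.1 kcal/mol; in electronic energy the two are too close to call; in free energy the acetamido member has the lower barrier.

How often such an estimate holds was counted on some computed cases of the class; for further cases it may hold less often.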